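`N#CC[C:8](COC/[CH:5]=[CH:4]/[CH:2]=[CH2:6])=[CH2:9]`

The forecaster thought of a cycloaddition on seeing the structures: the diene made of C6, C2, C4 and C5 would add across the alkene made of C8 and C9 within one molecule.

Here is the step with its atoms labelled, for my own later use: `N#CC[C:8](COC/[CH:5]=[CH:4]/[CH:2]=[CH2:6])=[CH2:9]>>N#CC[C@:8]12COC[C@H:5]1[CH:4]=[CH:2][CH2:6][CH2:9]2`. Reading the drawing: C6 is the free methylene end of the diene, and C5 is the end that carries the tether. A methylene, the ether oxygen and a second methylene link C5 to C8. C8 also bears the cyanomethyl group, and C9 is its terminal methylene. Two bonds form, C6-C9 and C5-C8. C2-C4 rises to a double bond, while C6-C2, C4-C5 and C9-C8 each drop to a single bond. The drawn product is a six-membered carbocycle fused to a five-membered ring that holds the ether oxygen. The path studied here is the cis one.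

Now the forecaster's line on the energy. It reasoned that a saturated carbon would insulate the cyano group from the alkene. The forecaster judged that the diene would likewise be unactivated apart from the tether carbon. The forecaster expected the barrier of an unactivated cycloaddition. Closing a three-atom tether into a forming five-membered ring should raise that barrier somewhat.

On the geometry, the forecaster expected the two forming bonds to differ. C8 would become a quaternary centre bearing the cyanomethyl group and the tether, so approach to it should be the harder one. The forecaster reasoned that C5-C8 would be the longer bond, and it expected C6-C9 between the two terminal methylene carbons to be the shorter. The forecaster thought the tether would keep C5 and C8 within reach and the asymmetry moderate. The forecaster concluded that both bonds would stand roughly midway between broken and formed, and that the transition state would be central.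

On to the energy. Barriers are counted from the reactant at its lowest located minimum; unless something else is named they are given in electronic energy, in the gas phase, at ωB97X-D/def2-SVP//B3LYP-D3(BJ)/def2-SVP. The calculation gives a barrier of 25.0 kcal/mol in electronic energy above the reactant at its lowest located minimum at ωB97X-D/def2-SVP//B3LYP-D3(BJ)/def2-SVP in the gas phase. The blind forecast of 27.0 kcal/mol for the barrier in electronic energy above the reactant at its lowest located minimum at ωB97X-D/def2-SVP//B3LYP-D3(BJ)/def2-SVP in the gas phase came out 2.0 kcal/mol too high, which counts as a hit. For the whole step, the computed figure is a -44.3 kcal/mol reaction energy in electronic energy between the separate, relaxed molecules of the two sides at ωB97X-D/def2-SVP//B3LYP-D3(BJ)/def2-SVP in the gas phase.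

Next, the path itself. Here the path runs in one stage. Its saddle point has a single imaginary frequency of 481i cm-1.

Take the bond between the two methylene ends: the optimised structure has a C6-C9 distance of 2.19 Å at the transition state. The forecast of 2.18 Å for C6-C9 came out 0.01 Å too short, which counts as a hit. Then the bond at the tethered carbons, with a C5-C8 distance of 2.33 Å. The forecast of 2.32 Å for C5-C8 came out 0.01 Å too short, which counts as a hit. Side by side, C6-C9 at the transition state, 2.19 Å, is shorter than C5-C8, 2.33 Å. These two bonds finish at a C6-C9 distance of 1.53 Å at the product end of the path and a C5-C8 distance of 1.56 Å. In the motion across the saddle point, C6-C9 makes up 61% of the stretching of the two forming bonds in the imaginary mode, and C5-C8 makes up 39% of the stretching of the two forming bonds in the imaginary mode.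

Now the electrons. The bond orders are of Wiberg's kind, in the IAO basis and the charges are IAO charges, at B3LYP-D3(BJ)/def2-SVP. The two forming bonds carry a bond order of 0.40 for C6-C9 at the transition state and a bond order of 0.29 for C5-C8. Along the old diene the transition state has a bond order of 1.38 for C2-C4, a bond order of 1.48 for C6-C2 and a bond order of 1.50 for C4-C5. The old alkene bond stands at a bond order of 1.50 for C9-C8.

Charges go in pairs, each atom at both points of the path. The methylene end of the diene has -0.27 e on C6 at the reactant end of the path, then -0.24 e on C6 at the transition state. The methylene end of the alkene has -0.29 e on C9 at the reactant end of the path, then -0.27 e on C9 at the transition state. The tethered end of the diene has -0.15 e on C5 at the reactant end of the path, then -0.15 e on C5 at the transition state. The substituted alkene carbon has 0.01 e on C8 at the reactant end of the path, then -0.01 e on C8 at the transition state.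

How far have the forming bonds come? C6-C9 has covered 40% of the way to its product bond order, and C5-C8 has covered 30% of the way to its product bond order. On average the two forming bonds stand at 35% of their change in bond order. The blind forecast that the transition state would be central does not hold: this is an early transition state.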